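`CC(C)/[CH:4]=[S+:5]/[O-:6].c1cc([C:8]#[CH:1])co1`

Notes to self on this pair. Start with what is drawn. C4 is the carbon end of the three-atom unit C4, S5, O6. It carries an isopropyl group in `CC(C)/C=[S+]/[O-]` and a 4-chlorophenyl group in `[O-]/[S+]=C/c1ccc(Cl)cc1`. The other partner, `[CH:1]#[C:8]c1ccoc1`, is shared by both members: a terminal alkyne with its furan ring on C8, and C1 as the end carbon with its hydrogen. The whole reaction for the isopropyl member is `CC(C)/[CH:4]=[S+:5]/[O-:6].c1cc([C:8]#[CH:1])co1>>CC(C)[C@@H:4]1[S:5][O:6][CH:1]=[C:8]1c1ccoc1`. Two bonds form, C4-C8 and O6-C1. In the product a five-membered ring holds S5 and O6 side by side. The drawn C4-S5 double bond drops to a single bond, and C8-C1 goes from triple in the alkyne to double in the ring. The one change, then, sits directly on C4, an atom that gains a bond.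

The forecaster reasoned that the 4-chlorophenyl ring would stabilise the reactant by conjugation with the carbon-sulfur double bond. It expected that conjugation to be lost as C4 pyramidalised on the way to the transition state. The stabilisation would then be paid back as extra barrier. The forecaster argued that the aryl ring would also narrow the frontier gap of the three-atom unit, but it judged this benefit to be the weaker effect. The isopropyl group should lend no such stabilisation to its reactant. The forecaster expected the isopropyl member to have the lower barrier, and it also guessed the size of the gap.

Energies are given in electronic energy at ωB97M-V/def2-TZVP//B3LYP-D3(BJ)/def2-SVP in the gas phase, unless something else is named, and a barrier is counted from the separated molecules. Direction of the gap first: the blind forecast that the isopropyl member would have the lower barrier does not hold: the barrier in electronic energy above the separated molecules at ωB97M-V/def2-TZVP//B3LYP-D3(BJ)/def2-SVP in the gas phase for the isopropyl member, 22.5 kcal/mol, is higher than that for the 4-chlorophenyl member, 20.1 kcal/mol. The blind forecast of 2.5 kcal/mol for the gap by which the isopropyl member would lie below the other, both barriers taken in electronic energy above the separated molecules at ωB97M-V/def2-TZVP//B3LYP-D3(BJ)/def2-SVP in the gas phase, came out 4.9 kcal/mol too large. From one member to the other, the barrier in electronic energy above the separated molecules at ωB97M-V/def2-TZVP//B3LYP-D3(BJ)/def2-SVP in the gas phase of the 4-chlorophenyl member lies 2.4 kcal/mol below that of the isopropyl member.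

Now the two transition states. Charges are IAO charges and bond orders are Wiberg bond orders in the IAO basis, at B3LYP-D3(BJ)/def2-SVP. The next question: how do the forming bonds C4-C8 and O6-C1, and the carbons they join, compare across the pair? The two members are about the same in the mean share of their change in bond order that the two forming bonds have made, the charge on C4, the charge on C8 and the charge on C1, all at the transition state. On where the saddle point sits, the transition state is early in both members.

How evenly do the two new bonds form? The synchronicity at the transition state of the 4-chlorophenyl member, 0.78, is smaller than that at the transition state of the isopropyl member, 0.90.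

O6 stands outside that list of atoms. The optimised structures have O6 with a charge of -0.67 e at the transition state of the isopropyl member and O6 with a charge of -0.65 e at the transition state of the 4-chlorophenyl member.

Then the end of the step, with the ring closed: the reaction energy in electronic energy between the separate, relaxed molecules of the two sides at ωB97M-V/def2-TZVP//B3LYP-D3(BJ)/def2-SVP in the gas phase for the isopropyl member, -52.7 kcal/mol, and that for the 4-chlorophenyl member, -52.4 kcal/mol, are about the same.

Last comes a second pair of barriers: the barrier in electronic energy above the separated molecules at B3LYP-D3(BJ)/def2-SVP in the gas phase for the isopropyl member, 11.4 kcal/mol, is higher than that for the 4-chlorophenyl member, 8.2 kcal/mol.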